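The bonds to make and break: in `CN(C)C(=O)[C:9](=[CH2:6])[CH2:7][O:4][S@@:2](C)=O>>CN(C)C(=O)[C:9]([CH2:6][S@:2](C)(=O)=[O:4])=[CH2:7]`, C6-S2 forms and C7-O4 breaks. As drawn, from left to right, this step is a [2,3] rearrangement of an allyl sulfinate to an allyl sulfone.

I read the drawing now. C9 carries the dimethylamide group and two methylene carbons, C6 and C7. S2 carries a methyl group and a doubly bonded oxygen, and O4 joins it to C7. On the left, C9 is double-bonded to C6. On the right, C6-C9 drops to a single bond and C9-C7 rises to a double bond. O4 stays on S2, and O4-S2 rises to a double bond. At the transition state, C6, C9, C7, O4 and S2 form a ring of five atoms.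

I have the bonds. Now the height. How high is this saddle point? Does the answer move with the kind of energy I quote? Does it move with the level of theory? And where does the step lead?

I fix my convention: the setting, unless another is named: electronic energy, ωB97M-V/def2-TZVP//B3LYP-D3(BJ)/def2-SVP, the gas phase; a barrier is measured from the reactant at its lowest located minimum. On that footing, the calculation gives a barrier above the reactant at its lowest located minimum, in electronic energy at ωB97M-V/def2-TZVP//B3LYP-D3(BJ)/def2-SVP in the gas phase that comes to 31.8 kcal/mol.

I take the kinds of energy one at a time. Zero-point energy comes next, and I write down a barrier above the reactant at its lowest located minimum, in electronic energy with zero-point energy at ωB97M-V/def2-TZVP//B3LYP-D3(BJ)/def2-SVP in the gas phase that comes to 30.9 kcal/mol. I check the shift as well: going from electronic energy to electronic energy with zero-point energy at B3LYP-D3(BJ)/def2-SVP in the gas phase moves the barrier, counted from the reactant at its lowest located minimum, by 0.9 kcal/mol, which counts as about the same.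

Enthalpy is my next stop, with a barrier above the reactant at its lowest located minimum, in enthalpy at ωB97M-V/def2-TZVP//B3LYP-D3(BJ)/def2-SVP in the gas phase that comes to 30.5 kcal/mol. Going from electronic energy to enthalpy at B3LYP-D3(BJ)/def2-SVP in the gas phase lowers the barrier, counted from the reactant at its lowest located minimum, by 1.3 kcal/mol.

Next I note a barrier above the reactant at its lowest located minimum, in free energy (harmonic, 1 atm) at ωB97M-V/def2-TZVP//B3LYP-D3(BJ)/def2-SVP in the gas phase that comes to 31.5 kcal/mol. Again I check the shift: going from electronic energy to free energy (harmonic, 1 atm) at B3LYP-D3(BJ)/def2-SVP in the gas phase moves the barrier, counted from the reactant at its lowest located minimum, by 0.3 kcal/mol, which counts as about the same.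

I change the treatment of the low modes, and the calculation has a barrier above the reactant at its lowest located minimum, in free energy (low modes after Grimme, 1 atm) at ωB97M-V/def2-TZVP//B3LYP-D3(BJ)/def2-SVP in the gas phase that comes to 31.2 kcal/mol. Its shift goes on my list: going from electronic energy to free energy (low modes after Grimme, 1 atm) at B3LYP-D3(BJ)/def2-SVP in the gas phase moves the barrier, counted from the reactant at its lowest located minimum, by 0.6 kcal/mol, which counts as about the same.

One term remains. The standard state of a dissolved species is the reference concentration at which its free energy is quoted.

I switch to that reference and get a barrier above the reactant at its lowest located minimum, in free energy (harmonic, 1 M) at ωB97M-V/def2-TZVP//B3LYP-D3(BJ)/def2-SVP in the gas phase that comes to 31.5 kcal/mol. With the low modes treated as before, I reach a barrier above the reactant at its lowest located minimum, in free energy (low modes after Grimme, 1 M) at ωB97M-V/def2-TZVP//B3LYP-D3(BJ)/def2-SVP in the gas phase that comes to 31.2 kcal/mol.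

That finishes the kinds of energy. Now I keep the geometries and change the level. The barrier in electronic energy above the reactant at its lowest located minimum in the gas phase, always with the saddle point and the minima on both sides as optimised at B3LYP-D3(BJ)/def2-SVP, comes to 32.1 kcal/mol at B3LYP-D3(BJ)/def2-SVP, 25.9 kcal/mol at B3LYP-D3(BJ)/def2-TZVP, 36.1 kcal/mol at M06-2X/6-31G(d), 36.4 kcal/mol at ωB97X-D/def2-SVP and 31.8 kcal/mol at ωB97M-V/def2-TZVP.

I take each shift in turn. For the bigger basis, with B3LYP-D3(BJ)/def2-SVP as the reference, B3LYP-D3(BJ)/def2-TZVP//B3LYP-D3(BJ)/def2-SVP gives a barrier, counted from the reactant at its lowest located minimum, that is 6.2 kcal/mol lower, in electronic energy in the gas phase. Then the next functional: with B3LYP-D3(BJ)/def2-SVP as the reference, M06-2X/6-31G(d)//B3LYP-D3(BJ)/def2-SVP gives a barrier, counted from the reactant at its lowest located minimum, that is 4.0 kcal/mol higher, in electronic energy in the gas phase. And the last one: with B3LYP-D3(BJ)/def2-SVP as the reference, ωB97X-D/def2-SVP//B3LYP-D3(BJ)/def2-SVP gives a barrier, counted from the reactant at its lowest located minimum, that is 4.3 kcal/mol higher, in electronic energy in the gas phase.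

One question is left, the far end of the path.

I note a reaction energy of 0.8 kcal/mol between the minima at the two ends of the path, in electronic energy at B3LYP-D3(BJ)/def2-SVP in the gas phase.

The calculation finds a reaction energy of -13.6 kcal/mol between the minima at the two ends of the path, in electronic energy at ωB97M-V/def2-TZVP//B3LYP-D3(BJ)/def2-SVP in the gas phase.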